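Let us write the step on the board and look at what sits around the reacting atoms: `O=C1CC[N+:3](=[CH2:9])[N-:8]1.c1cc(C[C:4]#[CH:2])co1>>O=C1CC[N:3]2[CH2:9][CH:2]=[C:4](Cc3ccoc3)[N:8]12`. In the left-hand molecule, N3 bears a formal positive charge and is double-bonded to the methylene carbon C9. Its neighbour N8 bears a formal negative charge and is bonded to the carbonyl carbon of a five-membered ring. In the alkyne, C2 is the terminal carbon and carries a hydrogen. C4 carries a methylene group that links it to a furan ring. As drawn, C9-C2 and N8-C4 form. C9-N3 drops to a single bond, and C2-C4 is drawn as a double bond in the product. The product holds two fused five-membered rings.

The step drawn here, read from left to right, is a 1,3-dipolar cycloaddition of an azomethine imine to an alkyne.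

The forecaster reasoned that a linear alkyne unit would have to distort. It expected the alkyne to be somewhat less reactive than an alkene for that reason. From the structures one would expect the acyl-stabilised dipole to be less nucleophilic at nitrogen. It expected the furylmethyl group to shift the reactivity only a little, since the methylene spacer should keep it out of conjugation with the triple bond. That reasoning would place the barrier a bit above that of an unsubstituted alkene partner. For the overall energy change, the forecaster reasoned that two new sigma bonds would be won at the expense of one alkyne pi bond and the formal dipole. It expected the amide-type conjugation already present in the dipole to temper that gain. It also thought the new fused ring system would take some of the gain back.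

We need a convention before any energy goes on the board. The setting, unless another is named: electronic energy, ωB97M-V/def2-TZVP//B3LYP-D3(BJ)/def2-SVP, the gas phase, with a barrier measured from the separated molecules.

For the climb to the saddle point, the calculation gives a barrier of 7.1 kcal/mol at ωB97M-V/def2-TZVP//B3LYP-D3(BJ)/def2-SVP in the gas phase, in electronic energy, above the separated molecules. The blind forecast of 18.0 kcal/mol for the barrier in electronic energy above the separated molecules at ωB97M-V/def2-TZVP//B3LYP-D3(BJ)/def2-SVP in the gas phase proved 10.9 kcal/mol too high.

Now we start from that bare electronic value and bring in the vibrations one term at a time. Going from electronic energy to electronic energy with zero-point energy at B3LYP-D3(BJ)/def2-SVP in the gas phase raises the barrier, counted from the separated molecules, by 1.3 kcal/mol. Enthalpy is next, and we write down a barrier of 7.8 kcal/mol at ωB97M-V/def2-TZVP//B3LYP-D3(BJ)/def2-SVP in the gas phase, in enthalpy, above the separated molecules.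

The free energy of activation is the Gibbs energy of the saddle point minus that of the separated molecules, the quantity that enters the rate of the step. On the board it stands as a barrier of 22.3 kcal/mol at ωB97M-V/def2-TZVP//B3LYP-D3(BJ)/def2-SVP in the gas phase, in free energy (harmonic, 1 atm), above the separated molecules. Then we turn to the low modes, and we write a barrier of 22.6 kcal/mol at ωB97M-V/def2-TZVP//B3LYP-D3(BJ)/def2-SVP in the gas phase, in free energy (low modes after Grimme, 1 atm), above the separated molecules. The standard state comes next, with a barrier of 20.4 kcal/mol at ωB97M-V/def2-TZVP//B3LYP-D3(BJ)/def2-SVP in the gas phase, in free energy (harmonic, 1 M), above the separated molecules. With both of these treatments in place, we have a barrier of 20.7 kcal/mol at ωB97M-V/def2-TZVP//B3LYP-D3(BJ)/def2-SVP in the gas phase, in free energy (low modes after Grimme, 1 M), above the separated molecules.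

Where does the step lead? The step has a reaction energy of -50.5 kcal/mol at B3LYP-D3(BJ)/def2-SVP in the gas phase, in electronic energy, between the minima at the two ends of the path. It has a reaction energy of -49.2 kcal/mol at ωB97M-V/def2-TZVP//B3LYP-D3(BJ)/def2-SVP in the gas phase, in electronic energy, between the minima at the two ends of the path. It also shows a reaction energy of -61.4 kcal/mol at ωB97M-V/def2-TZVP//B3LYP-D3(BJ)/def2-SVP in the gas phase, in electronic energy, between the separate, relaxed molecules of the two sides. The blind forecast of -42.0 kcal/mol for the reaction energy in electronic energy between the separate, relaxed molecules of the two sides at ωB97M-V/def2-TZVP//B3LYP-D3(BJ)/def2-SVP in the gas phase proved 19.4 kcal/mol too high.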